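`[CH3:8][OH:5].C[C:2](C)=[N:4]c1ccc(C#N)cc1`

The imine carbon C2 carries two methyl groups, and the imine nitrogen N4 carries a benzene ring with a cyano group in the para position. In the alcohol, C8 carries three hydrogens, H8 among them, and its oxygen O5 carries H5. The reaction as drawn is `[CH3:8][OH:5].C[C:2](C)=[N:4]c1ccc(C#N)cc1>>[CH2:8]=[O:5].C[CH:2](C)[NH:4]c1ccc(C#N)cc1`. The step drawn here, read from left to right, is an uncatalysed transfer of two hydrogens from an alcohol to an imine. The drawing demands two new bonds, H8-C2 and H5-N4, and two broken ones, H8-C8 and O5-H5. C8-O5 rises to a double bond, and C2-N4 drops to a single bond. H8 thus passes from carbon to carbon, and H5 passes from oxygen to nitrogen.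

The saddle point and the minima on both sides were optimised at B3LYP-D3(BJ)/def2-SVP in the gas phase, and every other level named below is a single point on those geometries. What barrier and what reaction energy belong to the level of the geometries? Energies are given in electronic energy at B3LYP-D3(BJ)/def2-SVP in the gas phase, unless something else is named, and a barrier is counted from the separated molecules. For the saddle point of this step, the calculation gives a 19.7 kcal/mol barrier in electronic energy above the separated molecules at B3LYP-D3(BJ)/def2-SVP in the gas phase. The two sides of the step are separated by a reaction energy of -3.9 kcal/mol in electronic energy between the separate, relaxed molecules of the two sides at B3LYP-D3(BJ)/def2-SVP in the gas phase.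

How far do these numbers differ when only the basis set is replaced? A first replacement brings a 22.2 kcal/mol barrier in electronic energy above the separated molecules at B3LYP-D3(BJ)/6-31G(d)//B3LYP-D3(BJ)/def2-SVP in the gas phase. Set against B3LYP-D3(BJ)/def2-SVP, B3LYP-D3(BJ)/6-31G(d)//B3LYP-D3(BJ)/def2-SVP raises the barrier, counted from the separated molecules, by 2.5 kcal/mol, both in electronic energy in the gas phase. For the two sides, the same single points yield a reaction energy of -2.4 kcal/mol in electronic energy between the separate, relaxed molecules of the two sides at B3LYP-D3(BJ)/6-31G(d)//B3LYP-D3(BJ)/def2-SVP in the gas phase. A second replacement brings a 26.4 kcal/mol barrier in electronic energy above the separated molecules at B3LYP-D3(BJ)/def2-TZVP//B3LYP-D3(BJ)/def2-SVP in the gas phase. Set against B3LYP-D3(BJ)/def2-SVP, B3LYP-D3(BJ)/def2-TZVP//B3LYP-D3(BJ)/def2-SVP raises the barrier, counted from the separated molecules, by 6.7 kcal/mol, both in electronic energy in the gas phase. The two sides now stand at a reaction energy of -0.4 kcal/mol in electronic energy between the separate, relaxed molecules of the two sides at B3LYP-D3(BJ)/def2-TZVP//B3LYP-D3(BJ)/def2-SVP in the gas phase.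

What happens when that last basis set stays and another functional takes over? The answer for one such replacement is a 31.5 kcal/mol barrier in electronic energy above the separated molecules at M06-2X/def2-TZVP//B3LYP-D3(BJ)/def2-SVP in the gas phase. Set against B3LYP-D3(BJ)/def2-SVP, M06-2X/def2-TZVP//B3LYP-D3(BJ)/def2-SVP raises the barrier, counted from the separated molecules, by 11.8 kcal/mol, both in electronic energy in the gas phase. Its value for the two sides is a reaction energy of -0.3 kcal/mol in electronic energy between the separate, relaxed molecules of the two sides at M06-2X/def2-TZVP//B3LYP-D3(BJ)/def2-SVP in the gas phase. A third functional on that basis set delivers a 29.9 kcal/mol barrier in electronic energy above the separated molecules at ωB97X-D/def2-TZVP//B3LYP-D3(BJ)/def2-SVP in the gas phase. Set against B3LYP-D3(BJ)/def2-SVP, ωB97X-D/def2-TZVP//B3LYP-D3(BJ)/def2-SVP raises the barrier, counted from the separated molecules, by 10.2 kcal/mol, both in electronic energy in the gas phase. The step closes on a reaction energy of -1.9 kcal/mol in electronic energy between the separate, relaxed molecules of the two sides at ωB97X-D/def2-TZVP//B3LYP-D3(BJ)/def2-SVP in the gas phase.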